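`C[C:5]([O:7][C@H:2](c1ccccc1)[CH:3]=[CH2:8])=[CH2:6]>>C[C:5](=[O:7])[CH2:6][CH2:8]/[CH:3]=[CH:2]\c1ccccc1`

`CC[C@H:2]([CH:3]=[CH2:8])[O:7][C:5](C)=[CH2:6]>>CC/[CH:2]=[CH:3]\[CH2:8][CH2:6][C:5](C)=[O:7]`

Taken from left to right as drawn, the one reaction is a Claisen-type [3,3]-sigmatropic rearrangement of an allyl vinyl or allyl aryl ether, sulfide or amine and so is the other.

The phenyl member and the ethyl member share the same six labelled atoms, C2, C3, C8, O7, C5 and C6, and the same changes of bonds among them. On the left-hand side of each stands an ether: O7 links C2 to C5, C2 also carries C3, C3 is doubly bonded to C8, and C5 is doubly bonded to C6. On the right-hand side of each stands an open-chain ketone, with O7 as the carbonyl oxygen on C5 and a chain that passes from C5 through C6, C8 and C3 to C2. C6-C8 forms, joining the two methylene ends, and O7-C2 breaks. C5-O7 rises to a double bond and C2-C3 rises to a double bond; C6-C5 drops to a single bond and C3-C8 drops to a single bond. The one group that is changed is the substituent on C2: a phenyl group in the phenyl member, an ethyl group in the ethyl member. On both sides it sits directly on C2, an atom whose bonds change: on the left-hand side C2 also bears O7, and on the right-hand side C2 is doubly bonded to C3.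

A difference of 1.0 kcal/mol or less is too close to call; above that, the lower reaction energy is the more negative or less positive one; a reaction energy is, for both members, the difference between the reactant and the product, each at its lowest located minimum, left-hand side subtracted from right-hand side; the reaction energies compared are electronic ones, for the gas phase; the same structures, those optimised at B3LYP-D3(BJ)/def2-SVP, are used at both levels.

For the reaction energy at B3LYP/def2-SVP the calculation returns -22.6 kcal/mol for the phenyl member and -19.2 kcal/mol for the ethyl member; the phenyl member's reaction energy is the lower of the two, by 3.4 kcal/mol.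

The phenyl member's reaction energy at B3LYP-D3(BJ)/def2-SVP amounts to -21.8 kcal/mol, the ethyl member's to -19.5 kcal/mol; the two differ by 2.3 kcal/mol, with the phenyl member the lower.

The difference, the ethyl member's reaction energy less the phenyl member's, is itself a reaction energy: that of a formal exchange, the ethyl member's reaction run forwards and the phenyl member's run backwards.

From B3LYP/def2-SVP to B3LYP-D3(BJ)/def2-SVP, +0.8 kcal/mol is the shift of the phenyl member's reaction energy and -0.3 kcal/mol that of the ethyl member's; with its sign, the difference is +3.4 kcal/mol before and +2.3 kcal/mol after the change, 1.1 kcal/mol apart.

Within the class (1,479 counted pairs from 1,517 reactions), the median shift of a reaction energy is 1.5 kcal/mol in size, the median change of a difference 0.7 kcal/mol; eight in ten differences change by 1.5 kcal/mol or less; for the 1,088 pairs that can be ranked at B3LYP/def2-SVP, the ranking at B3LYP-D3(BJ)/def2-SVP is the same in 931, reversed in 5 and too close to call in 152; this pair is part of that count.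

For a pair of the class that was not counted, the difference at B3LYP/def2-SVP serves as the estimate at B3LYP-D3(BJ)/def2-SVP, to within 1.5 kcal/mol eight times out of ten; the lower member stays the lower in 931 of 1,088 pairs that can be ranked; the 0.7 kcal/mol of a difference compares with 1.5 kcal/mol for a reaction energy on its own: at least double; what is measured is the change of level, not the error of either level.

This pair: a change of 1.1 kcal/mol in the difference, within the 1.5 kcal/mol that covers eight pairs in ten; and the phenyl member keeps the lower reaction energy from B3LYP/def2-SVP to B3LYP-D3(BJ)/def2-SVP.

How often such an estimate holds was counted on some computed cases of the class; for further cases it may hold less often.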